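A hydroxymethyl group and a negatively charged oxygen both sit on the same nitrogen in this step: `C=C(C)[N+:9](N)([O-:7])[CH2:4]O>>C=C(C)[N:9](N)[O:7][CH2:4]O`. The steps classed with this one are steps that start from one molecule, taken from a public data set and computed anew; they share one pattern of bonds with it: a carbon-oxygen bond forms and a carbon-nitrogen bond breaks. For the class it counts which bonds change and which of them share an atom, nothing else in the molecule; no member has more than 10 non-hydrogen atoms.

In the reactant, N9 carries four substituents and a formal positive charge. Besides O7 and C4, these are an amino group and an isopropenyl group, attached through its central carbon, which also bears a methyl group and a terminal methylene. O7 bears the matching formal negative charge and has N9 as its single neighbour. C4 is a methylene carbon whose one other heavy neighbour is a hydroxyl oxygen. The molecule as a whole is neutral, with its two opposite formal charges on directly bonded atoms. Three atoms take part in the change: C4, O7 and N9. C4-N9 breaks and C4-O7 forms, and the two bonds share C4, which passes from the nitrogen to the oxygen next to it. New in the product is the C4-O7 bond: O7 now bears C4, C4 now bears two oxygens, and N9 is a neutral nitrogen with three substituents.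

Counted from the minimum at the reactant end of the path: electronic energies, gas phase, geometries from B3LYP-D3(BJ)/def2-SVP throughout. This step's barrier is 52.1 kcal/mol at B3LYP-D3(BJ)/def2-SVP and 53.5 kcal/mol at ωB97M-V/def2-TZVP: it moves by +1.4 kcal/mol. Its class, 145 steps computed alike, has a median of +0.6 kcal/mol for that change, with eight of ten from -2.4 kcal/mol to +2.8 kcal/mol: this step lies inside that span. Here the allowance outweighs the class's median move, +0.6 kcal/mol; take the barrier at B3LYP-D3(BJ)/def2-SVP of a next step computed alike and add the median of its class; the barrier at ωB97M-V/def2-TZVP should lie within 3.0 kcal/mol of that: in the class itself that held for eight of ten or more of the steps. If nothing is added, this step's barrier at B3LYP-D3(BJ)/def2-SVP is 1.4 kcal/mol off the one at ωB97M-V/def2-TZVP; the class's median added gives a sum of 52.7 kcal/mol, 0.8 kcal/mol away: within the allowance. This step is itself among the 145 steps counted.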